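`CC[O:4]/[C:6](=[N:9]\C)[C:1](C)=[C:7]=[O:5]`

How high is the barrier for carrying the ethoxy oxygen O4 from C6 to C7 in `CC[O:4]/[C:6](=[N:9]\C)[C:1](C)=[C:7]=[O:5]`, and what exactly does that number count?

C6 carries the ethoxy group through O4 and is double-bonded to N9, which bears a methyl group. Next to C6 stands C1 with its own methyl group, and C1 is joined by a double bond to C7, which is double-bonded to O5. In `CC[O:4][C:7](=[O:5])[C:1](C)=[C:6]=[N:9]C` O4 sits on C7, and C1, C6 and N9 form a cumulated chain. The bond O4-C7 forms, O4-C6 breaks, C6-C1 rises to a double bond and C1-C7 drops to a single bond. As drawn, from left to right, this step is a 1,3-shift that turns an imidoylketene into an oxoketenimine.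

The forecaster reasoned that C7 should be strongly electrophilic and that the lone pairs of O4 could attack it. It expected the lone pair on N9 to push O4 off C6. The forecaster judged an ester to be a good deal more stable than an imidate. It expected the gain of the ketenimine to roughly compensate the loss of the ketene. The forecaster concluded that the step should be clearly downhill on balance. The forecaster pictured O4 partly bonded to two carbons and carrying positive character at the saddle point. It expected the carbon framework to twist for O4 to reach C7. The forecaster reasoned that the nucleophilicity of O4 and the electrophilicity of C7 would limit the climb.

To put numbers on the step, the level is ωB97M-V/def2-TZVP//B3LYP-D3(BJ)/def2-SVP in the gas phase and the energies are given in electronic energy, unless something else is named; a barrier is counted from the reactant at its lowest located minimum. The calculation finds a barrier in electronic energy above the reactant at its lowest located minimum at ωB97M-V/def2-TZVP//B3LYP-D3(BJ)/def2-SVP in the gas phase that comes to 22.2 kcal/mol. Concerning the height of the saddle point, the blind forecast of 30.0 kcal/mol for the barrier in electronic energy above the reactant at its lowest located minimum at ωB97M-V/def2-TZVP//B3LYP-D3(BJ)/def2-SVP in the gas phase lies 7.8 kcal/mol over the calculated value.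

Zero-point energy is the first term to enter, which leaves a barrier in electronic energy with zero-point energy above the reactant at its lowest located minimum at ωB97M-V/def2-TZVP//B3LYP-D3(BJ)/def2-SVP in the gas phase that comes to 20.9 kcal/mol. The enthalpy of activation is the difference in enthalpy between the saddle point and the reactant, a quantity with no entropy term in it. For this step the calculation arrives at a barrier in enthalpy above the reactant at its lowest located minimum at ωB97M-V/def2-TZVP//B3LYP-D3(BJ)/def2-SVP in the gas phase that comes to 20.9 kcal/mol. Free energy comes next, and harmonic vibrations yield a barrier in free energy (harmonic, 1 atm) above the reactant at its lowest located minimum at ωB97M-V/def2-TZVP//B3LYP-D3(BJ)/def2-SVP in the gas phase that comes to 21.2 kcal/mol. The treatment of the low modes then brings a barrier in free energy (low modes after Grimme, 1 atm) above the reactant at its lowest located minimum at ωB97M-V/def2-TZVP//B3LYP-D3(BJ)/def2-SVP in the gas phase that comes to 21.0 kcal/mol. The standard state is the last choice, with a barrier in free energy (harmonic, 1 M) above the reactant at its lowest located minimum at ωB97M-V/def2-TZVP//B3LYP-D3(BJ)/def2-SVP in the gas phase that comes to 21.2 kcal/mol and a barrier in free energy (low modes after Grimme, 1 M) above the reactant at its lowest located minimum at ωB97M-V/def2-TZVP//B3LYP-D3(BJ)/def2-SVP in the gas phase that comes to 21.0 kcal/mol.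

A second starting point is available for the count, and there the calculation reports a barrier in electronic energy above the minimum at the reactant end of the path at ωB97M-V/def2-TZVP//B3LYP-D3(BJ)/def2-SVP in the gas phase that comes to 22.2 kcal/mol.

For the step as a whole, the two ends of the reaction are separated by a reaction energy of -11.1 kcal/mol in electronic energy between the separate, relaxed molecules of the two sides at ωB97M-V/def2-TZVP//B3LYP-D3(BJ)/def2-SVP in the gas phase. The blind forecast of -12.0 kcal/mol for the reaction energy in electronic energy between the separate, relaxed molecules of the two sides at ωB97M-V/def2-TZVP//B3LYP-D3(BJ)/def2-SVP in the gas phase lies 0.9 kcal/mol under the calculated value and counts as a hit.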